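`C[C@H:1]1[O:6][C:3](=O)[CH2:7][CH:5]=[C:4]1C(=O)C(F)(F)F>>C/[CH:1]=[C:4](\C(=O)C(F)(F)F)[CH:5]=[CH2:7].O=[C:3]=[O:6]`

`CC(C)[C:4]1=[CH:5][CH2:7][C:3](=O)[O:6][C@H:1]1C>>CC(C)/[C:4]([CH:5]=[CH2:7])=[CH:1]\C.O=[C:3]=[O:6]`

The pair shown is made of two reactions of a single class: from left to right as drawn, a retro-hetero-Diels-Alder loss of carbon dioxide from a 3,6-dihydro-2-pyranone to a diene each time.

In the trifluoroacetyl member and the isopropyl member alike, the left-hand side is a single molecule built on a six-membered ring. Going round the ring, the atoms are C1, which carries a methyl group, then O6, the carbonyl carbon C3, C7, C5 and C4, with a double bond between C5 and C4. The right-hand side of each reaction holds two molecules: carbon dioxide, made from C3, its carbonyl oxygen and O6, and an open-chain diene whose four-carbon backbone runs C1, C4, C5, C7. To get from the left-hand drawing to the right-hand one, C7-C3 and C1-O6 break, and the ring is gone. O6-C3 rises to a double bond, C4-C1 and C7-C5 each rise to a double bond, and C5-C4 drops to a single bond. The one group that is changed is the group on C4: a trifluoroacetyl group in the trifluoroacetyl member, an isopropyl group in the isopropyl member. On the left-hand side it sits on a ring carbon bonded to C1 and C5. On the right-hand side it sits on the same carbon, now an inner carbon of the diene. Either way it stands on an atom whose bonds change, next to C1, the carbon that loses its bond to O6.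

The four reaction energies are computed at B3LYP-D3(BJ)/def2-SVP for the gas phase; for both members the reaction energy is taken between the separate, relaxed molecules of the two sides, right-hand side less left-hand side; which member has the lower, that is the more negative, reaction energy is said only for differences above 1.0 kcal/mol; neither kind of energy has structures of its own: structures and harmonic frequencies are those of B3LYP-D3(BJ)/def2-SVP; in the free energies the temperature is 298.15 K and each molecule is an ideal gas at 1 atm; where one molecule becomes two, vibration is traded for the free motion of a further molecule, and the entropy so gained puts the reaction energy in free energy below the electronic one.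

Taken in electronic energy, the reaction energy is 8.7 kcal/mol in the trifluoroacetyl member's case and 7.3 kcal/mol in the isopropyl member's, so that the isopropyl member lies 1.4 kcal/mol lower.

In free energy the reaction energy of the trifluoroacetyl member is -6.5 kcal/mol and that of the isopropyl member -7.8 kcal/mol; the isopropyl member's reaction energy is the lower of the two, by 1.3 kcal/mol.

Subtracting the trifluoroacetyl member's reaction energy from the isopropyl member's gives the energy of a formal exchange: the isopropyl member's reaction forwards, the trifluoroacetyl member's backwards.

From electronic energy to free energy, -15.2 kcal/mol is the shift of the trifluoroacetyl member's reaction energy and -15.1 kcal/mol that of the isopropyl member's; that takes the difference from -1.4 kcal/mol to -1.3 kcal/mol: a change of 0.1 kcal/mol.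

From 247 reactions of this class 300 pairs were formed and counted: 0.5 kcal/mol is the median size of a difference's change, 14.4 kcal/mol that of a reaction energy's shift; in eight pairs out of ten the change is 1.2 kcal/mol or less; for the 215 pairs that can be ranked in electronic energy, the ranking in free energy is the same in 176, reversed in 1 and too close to call in 38; this pair was itself counted.

For one more pair from the class, no correction is applied: the difference in electronic energy is taken over in free energy, and eight times out of ten that misses by 1.2 kcal/mol or less; the lower member stays the lower in 176 of 215 pairs that can be ranked; single reaction energies are shifted at least twice as much, 14.4 kcal/mol against 0.5 kcal/mol in the median; the 1.2 kcal/mol reflects how the differences scatter, not how accurate the harmonic treatment is.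

Held against that rule, this pair's difference changes by 0.1 kcal/mol, within the rule's 1.2 kcal/mol; in electronic energy as in free energy, the lower reaction energy belongs to the isopropyl member.

How often such an estimate holds was counted on some computed cases of the class; for further cases it may hold less often.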